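`CC[C:1]#[N+:5][CH2-:3].COc1ccc([C:2]#[CH:6])cc1`

Take the two bonds that have to be made, C1-C6 and C3-C2, in this reaction: `CC[C:1]#[N+:5][CH2-:3].COc1ccc([C:2]#[CH:6])cc1>>CC[C:1]1=[N:5][CH2:3][C:2](c2ccc(OC)cc2)=[CH:6]1`. The step drawn here, read from left to right, is a 1,3-dipolar cycloaddition of a nitrile ylide to an alkyne.

Who are the partners? On the left stands the ylide, a chain of three heavy atoms, C1, N5 and C3, with an ethyl group on C1 and a triple bond from C1 to N5. N5 bears the formal positive charge. C3 is a methylene end with two hydrogens, and it bears the formal negative charge. Beside it you have a terminal alkyne. What sits on its two carbons? C2 carries a phenyl ring with a methoxy group para to the alkyne, and C6 carries one hydrogen.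

Which end of the ylide bonds to which end of the alkyne? The ethyl-bearing C1 takes the hydrogen-bearing C6, and the methylene C3 takes the aryl-bearing C2. Does any bond have to break outright? None does, as you can read from the drawing. C6-C2 drops to a double bond, and the carbon-nitrogen triple bond of the ylide becomes a double bond. What is new in the product? A five-membered ring closes through the two new bonds, N5 and C3 carry no formal charge, and C3 is now a ring methylene between N5 and C2.

Both barriers count from the separated molecules, at B3LYP-D3(BJ)/def2-SVP in the gas phase, with geometries and harmonic frequencies of that level; in this class two molecules meet at the saddle point. To the electronic barrier is added the change in zero-point energy, the energy that a molecule's vibrations keep even at absolute zero. In electronic energy the barrier is 5.7 kcal/mol, with zero-point energy 6.1 kcal/mol: this step's correction comes to +0.4 kcal/mol. Four in five of 167 counted steps of the class show a correction from +0.5 kcal/mol to +1.2 kcal/mol, median +0.9 kcal/mol; this step's correction lies under that range. With only the electronic barrier of a further step in hand: add 0.9 kcal/mol, keep 0.4 kcal/mol as margin; at least four of five counted steps lay inside. On this step the rule predicts 6.6 kcal/mol, the calculation finds 6.1 kcal/mol, 0.5 kcal/mol away, outside the margin.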